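Notes to self on one reactant with a fork. The reactant is `[CH2:5]=[C:4]([C:7](C)=O)/[C:2](C)=[N:1]/O`, and the groups around the reacting atoms can be read straight off the drawing. N1 carries a hydroxyl group and is doubly bonded to C2. C2 carries a methyl group and is singly bonded to C4. C4 is doubly bonded to the methylene carbon C5 and also bears the acetyl group through its carbonyl carbon C7. Two carbons hang off C4, and N1 can pick up a bond to either one.

Channel 2, with labels: `CC(=O)[C:4](=[CH2:5])/[C:2](C)=[N:1]/O>>CC(=O)[C:4]1=[C:2](C)[N:1](O)[CH2:5]1`. C5-N1 forms, which closes a ring of four atoms out of N1, C2, C4 and C5. C5-C4 drops to a single bond, C4-C2 rises to a double bond, and N1-C2 drops to a single bond. The acetyl group stays on C4.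

Channel 1, with labels: `C=[C:4]([C:7](C)=O)/[C:2](C)=[N:1]/O>>C=[C:4]=[C:2](C)[N:1](O)[C:7](C)=O`. C7-N1 forms and C7-C4 breaks, which puts the acetyl group on nitrogen. C2-C4 rises to a double bond and C2-N1 drops to a single bond. In the product C4 has a double bond on each side. In both channels the reacting atoms form a ring of four atoms at the transition state.

What would one expect from the structures alone? The forecaster reasoned that the ring closure would force the whole conjugated system to distort. It thought the saddle point of channel 2 would carry much of the small ring's cost. For channel 1 the forecaster pictured a migrating acetyl unit whose carbonyl group could take part. The forecaster argued that acyl groups should migrate readily toward nitrogen, and that the new amide-like bond should pull the saddle point down. The forecaster expected that channel 1 would have the lower barrier, by a margin it thought would be moderate.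

Now the saddle points. A definition before anything on bond change: by bond order is meant the Wiberg bond order in the IAO basis, at B3LYP-D3(BJ)/def2-SVP on the data set's geometries. For channel 2 the calculation gives a C5-N1 distance of 2.00 Å at the transition state of channel 2, and the transition state of channel 2 is central. For channel 1 the acetyl carbon sits between its two partners, with 1.53 Å for C7-N1 and 1.99 Å for C7-C4 at the transition state of channel 1. On how far these two bonds have changed: on average the two forming and breaking bonds stand at 64% of their change in bond order. The calculation also gives a synchronicity of 0.89 at the transition state of channel 1, and the transition state of channel 1 is late.

Energies next, convention up front: barriers are counted from the reactant as the data set optimised it on its own; unless something else is named they are given in electronic energy, in the gas phase, at B3LYP-D3/TZVP. The energies are the RGD1 data set's own, at B3LYP-D3/TZVP; the set assigned each saddle point to its reaction with a trained classifier and reports no path followed from any of them at a DFT level; bond orders and charges are ours, at B3LYP-D3(BJ)/def2-SVP on the data set's geometries. On which barrier is which: the blind forecast that channel 1 would have the lower barrier does not hold: the barrier in electronic energy at B3LYP-D3/TZVP in the gas phase (above the reactant as the data set optimised it on its own) on channel 2, 40.8 kcal/mol, is lower than that on channel 1, 55.2 kcal/mol. For the gap itself, the calculation says that the barrier in electronic energy at B3LYP-D3/TZVP in the gas phase (above the reactant as the data set optimised it on its own) of channel 2 lies 14.4 kcal/mol below that of channel 1. On the size of that gap: the blind forecast of 6.0 kcal/mol for the gap by which channel 1 would lie below the other, both barriers taken in electronic energy at B3LYP-D3/TZVP in the gas phase (above the reactant as the data set optimised it on its own), came out 20.4 kcal/mol too large. The verdict from the calculation is that channel 2 is favoured over channel 1, of the channels that the data set holds from this reactant. Worth keeping next to this for the product sides: the reaction energy in electronic energy at B3LYP-D3/TZVP in the gas phase (between the molecules of the two sides, each as the data set optimised it on its own) on channel 2, 18.3 kcal/mol, is higher than that on channel 1, 15.9 kcal/mol.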